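`C/[CH:10]=[CH:2]\c1cccc(Cl)c1.C[C:6](=[O:4])[O:7][OH:3]`

Look at the two alkene carbons with me. C2 carries a phenyl ring with a chlorine atom on it, C10 carries a methyl group, and each of them has one hydrogen. Now the peracid. O3 is its outer oxygen and holds H3; O7 links O3 to C6, and C6 bears O4 as its carbonyl oxygen, along with a methyl group. Here is the whole change as drawn: `C/[CH:10]=[CH:2]\c1cccc(Cl)c1.C[C:6](=[O:4])[O:7][OH:3]>>C[C@@H:10]1[C@H:2](c2cccc(Cl)c2)[O:3]1.C[C:6]([OH:4])=[O:7]`

What has to happen? C10-O3 and C2-O3 form, so a three-membered ring closes on the alkene carbons. O3-O7 breaks, O3-H3 breaks, and H3-O4 forms. In the drawing, C10-C2 drops to a single bond, C6-O4 drops to a single bond, and O7-C6 rises to a double bond. As drawn, from left to right, this step is an epoxidation of an alkene by a peracid (the Prilezhaev reaction).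

Where do the geometries come from? The saddle point and the minima on both sides were optimised at B3LYP-D3(BJ)/def2-SVP, and every other level you meet in this case is a single point on those geometries. So you have two open questions. How high is the barrier at each level? And how far apart do the levels place it?

One convention before any energy: unless something else is named, barriers are counted from the separated molecules and given in electronic energy, in the gas phase, at B3LYP-D3(BJ)/def2-SVP. At the geometry's own level, the calculation finds an 11.3 kcal/mol barrier above the separated molecules, in electronic energy at B3LYP-D3(BJ)/def2-SVP in the gas phase. The next level changes the functional and keeps the basis set, and there you meet a 21.8 kcal/mol barrier above the separated molecules, in electronic energy at ωB97X-D/def2-SVP//B3LYP-D3(BJ)/def2-SVP in the gas phase. The remaining level keeps that functional and takes another basis set, and it gives a 20.1 kcal/mol barrier above the separated molecules, in electronic energy at ωB97X-D/6-311+G(d,p)//B3LYP-D3(BJ)/def2-SVP in the gas phase.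

What about the two ends of the step? Take the levels in the same order. The geometry's own level gives a reaction energy that comes to -49.7 kcal/mol between the separate, relaxed molecules of the two sides, in electronic energy at B3LYP-D3(BJ)/def2-SVP in the gas phase. The second level gives a reaction energy that comes to -55.9 kcal/mol between the separate, relaxed molecules of the two sides, in electronic energy at ωB97X-D/def2-SVP//B3LYP-D3(BJ)/def2-SVP in the gas phase. The third gives a reaction energy that comes to -54.4 kcal/mol between the separate, relaxed molecules of the two sides, in electronic energy at ωB97X-D/6-311+G(d,p)//B3LYP-D3(BJ)/def2-SVP in the gas phase.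

Now back to the barrier: how large is each shift? Keep the same order of levels once more. For the level that shares its basis set with the geometry's own, set against B3LYP-D3(BJ)/def2-SVP, ωB97X-D/def2-SVP//B3LYP-D3(BJ)/def2-SVP raises the barrier, counted from the separated molecules, by 10.5 kcal/mol; both barriers are in electronic energy in the gas phase. And for the remaining level, set against B3LYP-D3(BJ)/def2-SVP, ωB97X-D/6-311+G(d,p)//B3LYP-D3(BJ)/def2-SVP raises the barrier, counted from the separated molecules, by 8.8 kcal/mol; both barriers are in electronic energy in the gas phase.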